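The groups that sit on and next to the reacting atoms can be read off the reaction as drawn: `[CH3:9][OH:4].C/[N:7]=[CH:8]/c1cccc(OC(F)(F)F)c1>>[CH2:9]=[O:4].C[NH:7][CH2:8]c1cccc(OC(F)(F)F)c1`. The step drawn here, read from left to right, is an uncatalysed transfer of two hydrogens from an alcohol to an imine.

The alcohol is methanol, `[CH3:9][OH:4]`. Its carbon, C9, carries three hydrogens, of which H9 is the one that reacts, and a single bond to O4. O4 carries H4. The two hydrogens that leave thus stand on adjacent atoms. The imine, `C/[N:7]=[CH:8]/c1cccc(OC(F)(F)F)c1`, has its double bond between N7 and C8. N7 carries a methyl group and no hydrogen. C8 carries one hydrogen and a six-membered benzene ring, and that ring bears a trifluoromethoxy group in the meta position relative to C8. The methyl group on N7, the two remaining hydrogens on C9, the ring and the trifluoromethoxy group are all spectators as drawn: none of them has a bond that changes.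

Six named atoms take part: C9, O4, H4 and H9 in the alcohol, N7 and C8 in the imine. Each of the two hydrogens passes between the molecules, H9 from C9 to C8 and H4 from O4 to N7. Two bonds break, C9-H9 and O4-H4, and two form, C8-H9 and N7-H4. C9-O4 rises to a double bond, and C8-N7 drops to a single bond. New on the right are formaldehyde, `[CH2:9]=[O:4]`, with two hydrogens left on C9, and the secondary amine `C[NH:7][CH2:8]c1cccc(OC(F)(F)F)c1`, in which N7 now bears the former H4 and C8 has become a methylene carbon.

Counted from the separated molecules: electronic energies, gas phase, geometries from B3LYP-D3(BJ)/def2-SVP throughout. This step's barrier reads 21.4 kcal/mol at B3LYP-D3(BJ)/def2-SVP and 32.0 kcal/mol at ωB97M-V/def2-TZVP, a move by +10.6 kcal/mol. For that change the class's median is +11.0 kcal/mol over 31 steps computed alike; eight of ten lie between +10.3 kcal/mol and +12.4 kcal/mol; this step lies inside that span. A next step of this class computed alike: its barrier at B3LYP-D3(BJ)/def2-SVP plus the class's median, give or take 1.4 kcal/mol, is what to expect at ωB97M-V/def2-TZVP: it held in eight of ten or more of these steps. On this step itself 21.4 kcal/mol with the median added gives 32.4 kcal/mol, 0.4 kcal/mol from the 32.0 kcal/mol at ωB97M-V/def2-TZVP: within that allowance.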